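In `FC(F)(F)[S@:5]([CH2:8][CH:3]=[CH2:4])=[O:7]>>FC(F)(F)[S:5][O:7][CH2:4][CH:3]=[CH2:8]`, C4-O7 is the new bond and C8-S5 breaks. As drawn, from left to right, this step is a [2,3]-sigmatropic rearrangement of an allylic sulfoxide or selenoxide (the Mislow-Evans type). The reactant, `[CH2:4]=[CH:3][CH2:8][S@:5](=[O:7])C(F)(F)F`, is an allyl trifluoromethyl sulfoxide. Its sulfur S5 is a stereocentre as drawn and bears the trifluoromethyl group, the doubly bonded oxygen O7 and the allyl carbon C8. In the allyl group, the methylene carbon C8 is bonded to C3, which carries one hydrogen and is joined by a double bond to the methylene end C4. The product, `[CH2:8]=[CH:3][CH2:4][O:7][S:5]C(F)(F)F`, is an allyl sulfenate ester, in which S5 has two neighbours, the trifluoromethyl carbon and O7, and C8 is the methylene end of a terminal alkene. C4-C3 drops to a single bond, C3-C8 rises to a double bond, and S5-O7 drops to a single bond. At the transition state, S5, O7, C4, C3 and C8 form a ring of five atoms. A reaction energy is the difference between the reactant and the product, each at its lowest located minimum; the comparison is of electronic energies in the gas phase; the geometries come from B3LYP-D3(BJ)/def2-SVP and stay the same at both levels. From B3LYP-D3(BJ)/def2-SVP to B3LYP-D3(BJ)/def2-TZVP this step's reaction energy goes from -13.7 kcal/mol to -2.1 kcal/mol: a shift of +11.6 kcal/mol. In this class, with 139 steps counted, the same change of level shifts the reaction energy by +11.6 kcal/mol in the median, by +6.5 kcal/mol to +13.0 kcal/mol in eight of ten; among those counted, this step lies inside that span. As to a further step of the class, the estimate of the reaction energy at B3LYP-D3(BJ)/def2-TZVP is the value at B3LYP-D3(BJ)/def2-SVP plus 11.6 kcal/mol, with a margin of 5.1 kcal/mol, as far as that span reaches from the median; that margin is on the change of level alone. Worked on this step, -13.7 kcal/mol plus 11.6 kcal/mol makes -2.1 kcal/mol: the value at B3LYP-D3(BJ)/def2-TZVP, to the tenth.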